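`c1ccc([C:5]#[N+:7][S-:3])cc1.c1ccc(C[C:2]#[CH:4])nc1`

On one side stands a nitrile sulfide whose carbon, C5, carries a phenyl ring, with N7 bonded to C5 and S3 at the end of the chain. On the other side stands a terminal alkyne: C4 bears a hydrogen, and C2 bears a methylene group that leads to a pyridine ring, attached at the ring carbon next to the ring nitrogen. The step as drawn is `c1ccc([C:5]#[N+:7][S-:3])cc1.c1ccc(C[C:2]#[CH:4])nc1>>c1ccc(-[c:5]2[n:7][s:3][cH:4][c:2]2Cc2ccccn2)cc1`. The step drawn here, read from left to right, is a 1,3-dipolar cycloaddition of a nitrile sulfide to an alkyne. Two bonds form, C5-C2 and S3-C4, and they close a five-membered ring made of C5, N7, S3, C4 and C2. In the product the phenyl ring sits on C5, the methylene group on C2 and the hydrogen on C4.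

The saddle point of this step and the minima on both sides were optimised at B3LYP-D3(BJ)/def2-SVP, and every other level in this discussion is a single point on those geometries. How far does the barrier differ from one level to another? What does the dispersion term do to it? And how high is the barrier at each level? What follows is electronic energy at B3LYP-D3(BJ)/def2-SVP in the gas phase, with each barrier counted from the separated molecules, wherever nothing else is named.

The shifts come first, one level after another. With B3LYP-D3(BJ)/def2-SVP as the reference, B3LYP/6-31G(d)//B3LYP-D3(BJ)/def2-SVP gives a barrier, counted from the separated molecules, that is 14.5 kcal/mol higher, in electronic energy in the gas phase. Next comes the dispersion term on its own: at B3LYP-D3(BJ)/def2-SVP, in electronic energy, the D3(BJ) dispersion term lowers the barrier, counted from the separated molecules, by 14.7 kcal/mol. Two further levels share a name before the slash and differ in basis set. For the first of these, with B3LYP-D3(BJ)/def2-SVP as the reference, M06-2X/6-311+G(d,p)//B3LYP-D3(BJ)/def2-SVP gives a barrier, counted from the separated molecules, that is 4.7 kcal/mol higher, in electronic energy in the gas phase. For the second, with B3LYP-D3(BJ)/def2-SVP as the reference, M06-2X/def2-TZVP//B3LYP-D3(BJ)/def2-SVP gives a barrier, counted from the separated molecules, that is 6.8 kcal/mol higher, in electronic energy in the gas phase. The remaining level has the basis set and the dispersion term of the reference. With B3LYP-D3(BJ)/def2-SVP as the reference, PBE0-D3(BJ)/def2-SVP//B3LYP-D3(BJ)/def2-SVP moves the barrier, counted from the separated molecules, by no more than 0.3 kcal/mol, in electronic energy in the gas phase: the two values count as about the same.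

Now the barriers themselves, in the same order. Starting from the reference, the calculation gives a barrier that comes to 5.2 kcal/mol in electronic energy above the separated molecules at B3LYP-D3(BJ)/def2-SVP in the gas phase. Next in the order stands a barrier that comes to 19.7 kcal/mol in electronic energy above the separated molecules at B3LYP/6-31G(d)//B3LYP-D3(BJ)/def2-SVP in the gas phase. The counterpart for the dispersion term is a barrier that comes to 19.9 kcal/mol in electronic energy above the separated molecules at B3LYP/def2-SVP//B3LYP-D3(BJ)/def2-SVP in the gas phase. The two levels that share a name before the slash provide, in turn, a barrier that comes to 9.9 kcal/mol in electronic energy above the separated molecules at M06-2X/6-311+G(d,p)//B3LYP-D3(BJ)/def2-SVP in the gas phase and a barrier that comes to 12.0 kcal/mol in electronic energy above the separated molecules at M06-2X/def2-TZVP//B3LYP-D3(BJ)/def2-SVP in the gas phase. The series closes with a barrier that comes to 4.9 kcal/mol in electronic energy above the separated molecules at PBE0-D3(BJ)/def2-SVP//B3LYP-D3(BJ)/def2-SVP in the gas phase.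

There remains the energy between the two sides of the drawing, the separate reactants on the left and the ring product on the right. How large is it at each level? The reference carries a reaction energy of -79.0 kcal/mol in electronic energy between the separate, relaxed molecules of the two sides at B3LYP-D3(BJ)/def2-SVP in the gas phase. Next stand a reaction energy of -67.5 kcal/mol in electronic energy between the separate, relaxed molecules of the two sides at B3LYP/6-31G(d)//B3LYP-D3(BJ)/def2-SVP in the gas phase and a reaction energy of -66.6 kcal/mol in electronic energy between the separate, relaxed molecules of the two sides at B3LYP/def2-SVP//B3LYP-D3(BJ)/def2-SVP in the gas phase. The pair with the shared name has a reaction energy of -77.3 kcal/mol in electronic energy between the separate, relaxed molecules of the two sides at M06-2X/6-311+G(d,p)//B3LYP-D3(BJ)/def2-SVP in the gas phase and a reaction energy of -77.7 kcal/mol in electronic energy between the separate, relaxed molecules of the two sides at M06-2X/def2-TZVP//B3LYP-D3(BJ)/def2-SVP in the gas phase. The series ends with a reaction energy of -89.3 kcal/mol in electronic energy between the separate, relaxed molecules of the two sides at PBE0-D3(BJ)/def2-SVP//B3LYP-D3(BJ)/def2-SVP in the gas phase.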